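`C[N+:5](=[CH2:9])[N-:7]C(=O)C(F)(F)F.CC/[CH:2]=[CH:4]/C>>CC[C@H:2]1[CH2:9][N:5](C)[N:7](C(=O)C(F)(F)F)[C@@H:4]1C`

`C[N+:5](=[CH2:9])[N-:7]C(=O)C(F)(F)F.CO/[CH:2]=[CH:4]/C>>CO[C@H:2]1[CH2:9][N:5](C)[N:7](C(=O)C(F)(F)F)[C@@H:4]1C`

Read from left to right, both reactions drawn here are of one class: each is a 1,3-dipolar cycloaddition of an azomethine imine to an alkene.

The single change between the two structures lies on C2, an alkene carbon that gains a bond in the reaction: the ethyl member carries an ethyl group there, and the methoxy member carries a methoxy group, joined to C2 through its oxygen. The dipole is the same molecule in both members. It is a chain of C9, N5 and N7, in which C9 is a methylene end doubly bonded to N5, N5 carries a methyl group and the formal positive charge, and N7 carries the formal negative charge and a trifluoroacetyl group. The alkene partner of each member is an open-chain molecule with a trans double bond between C2 and C4, and C4 carries a methyl group. In both members two bonds form, C9-C2 and N7-C4, and no bond is drawn as breaking. C9-N5 drops to a single bond, and C2-C4 drops to a single bond. Each product is a saturated, uncharged five-membered ring with two adjacent nitrogen atoms. Around that ring the atoms run C2, C9, N5, N7, C4 and back to C2. N5 and C4 keep their methyl groups, N7 keeps its trifluoroacetyl group, and C2 keeps the ethyl or methoxy group of its member. C2 and C4 are drawn as stereocentres.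

The geometries come from B3LYP-D3(BJ)/def2-SVP for both kinds of energy, the harmonic frequencies from the same level; every barrier below is computed at B3LYP-D3(BJ)/def2-SVP in the gas phase; the two barriers have the same kind of zero: the separated molecules; no lower barrier is named where the two lie within 1.0 kcal/mol; to get the zero-point-corrected energy, the harmonic vibrations' zero-point energy is added to the electronic energy.

The ethyl member's barrier stands at 4.2 kcal/mol and the methoxy member's at 7.0 kcal/mol in electronic energy, a gap of 2.8 kcal/mol with the ethyl member as the lower.

In the zero-point-corrected energy, the ethyl member has a barrier of 5.6 kcal/mol and the methoxy member one of 7.7 kcal/mol; the ethyl member's is the lower by 2.1 kcal/mol.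

The ethyl member's barrier moves by +1.4 kcal/mol from electronic energy to the zero-point-corrected energy, the methoxy member's by +0.7 kcal/mol; taken as the methoxy member's barrier less the ethyl member's, the gap is +2.8 kcal/mol in electronic energy and +2.1 kcal/mol in the zero-point-corrected energy, a move of 0.7 kcal/mol.

With 105 pairs of 134 reactions of this class counted, a gap moves by 0.2 kcal/mol in the median where a barrier moves by 1.6 kcal/mol (sizes alone), and by 0.5 kcal/mol or less in eight pairs of ten; 79 of the pairs have a gap that is called in electronic energy: in the zero-point-corrected energy the order is kept in 79 of these, turned round in none and too close to call in none; the class's count takes in this pair too.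

If a further pair of this class is in question, the estimate of the gap in the zero-point-corrected energy is the gap in electronic energy, to within 0.5 kcal/mol in eight cases of ten; the barriers themselves move at least twice as far: 1.6 kcal/mol in the median against 0.2 kcal/mol; what is counted is what the change of the kind of energy does to a pair's gap, not the error of the harmonic treatment.

Worked on this pair: a move of 0.7 kcal/mol, beyond the allowance of 0.5 kcal/mol; the ethyl member has the lower barrier in electronic energy and in the zero-point-corrected energy alike: the order holds.

How often such an estimate holds was counted on some computed cases of the class; for further cases it may hold less often.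

Outside that comparison, on the same geometries, the more reliable ωB97M-V/def2-TZVP gives electronic barriers of 11.0 kcal/mol for the ethyl member and 14.3 kcal/mol for the methoxy member.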